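Question: how high is the barrier of the cycloaddition `N#C[C:5]([CH:2]=[CH2:1])=[CH2:3].C/[CH:4]=[CH:8]/[N+](=O)[O-]>>C[C@H:4]1[CH2:3][C:5](C#N)=[CH:2][CH2:1][C@@H:8]1[N+](=O)[O-]`, and what does that number depend on?

Start from the structures as drawn. The diene `[CH2:1]=[CH:2][C:5](=[CH2:3])C#N` carries a cyano group on C5, one of its two inner carbons, and its ends C1 and C3 are plain methylene groups. The alkene `C/[CH:4]=[CH:8]/[N+](=O)[O-]` carries a methyl group on C4 and a nitro group on C8. C1-C8 and C3-C4 are the two new bonds. C1-C2, C5-C3 and C8-C4 each drop to a single bond, and C2-C5 rises to a double bond. The product `C[C@H]1CC(C#N)=CC[C@@H]1[N+](=O)[O-]` is a six-membered carbon ring with the methyl and nitro groups on neighbouring ring carbons. At the transition state the reacting atoms form a ring of six, in the exo shape.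

From these structures alone a forecaster made two estimates. The forecaster reasoned that the nitro group pulls electron density out of the alkene and so should make it a willing partner. It reasoned that the cyano group should make the diene a poorer source of electrons than an unsubstituted one. The barrier was therefore expected to be that of an activated cycloaddition, brought down by the nitro group but held back by the cyano group. For the reaction energy the forecaster argued that two pi bonds are traded for two sigma bonds, and that the cyano group should stay conjugated with the remaining double bond. It expected the customary release of energy of a cycloaddition.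

An energy needs its convention: the level is ωB97M-V/def2-TZVP//B3LYP-D3(BJ)/def2-SVP in the gas phase and the energies are given in electronic energy, unless something else is named; a barrier is counted from the separated molecules. For this saddle point the calculation finds a barrier in electronic energy above the separated molecules at ωB97M-V/def2-TZVP//B3LYP-D3(BJ)/def2-SVP in the gas phase that comes to 17.1 kcal/mol. The blind forecast of 18.5 kcal/mol for the barrier in electronic energy above the separated molecules at ωB97M-V/def2-TZVP//B3LYP-D3(BJ)/def2-SVP in the gas phase lies 1.4 kcal/mol over the calculated value and counts as a hit. The ring closure has a reaction energy in electronic energy between the separate, relaxed molecules of the two sides at ωB97M-V/def2-TZVP//B3LYP-D3(BJ)/def2-SVP in the gas phase that comes to -49.8 kcal/mol. On that side of the step, the blind forecast of -38.0 kcal/mol for the reaction energy in electronic energy between the separate, relaxed molecules of the two sides at ωB97M-V/def2-TZVP//B3LYP-D3(BJ)/def2-SVP in the gas phase lies 11.8 kcal/mol over the calculated value.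

The same saddle point can be quoted with other numbers. As for the level of theory, keeping the structures of the saddle point and of the minima on both sides as B3LYP-D3(BJ)/def2-SVP gave them, the barrier in electronic energy above the separated molecules in the gas phase is 9.8 kcal/mol at B3LYP-D3(BJ)/def2-SVP, 13.9 kcal/mol at B3LYP-D3(BJ)/def2-TZVP, 15.6 kcal/mol at M06-2X/def2-TZVP, 11.2 kcal/mol at PBE0-D3(BJ)/def2-TZVP and 17.1 kcal/mol at ωB97M-V/def2-TZVP. Each of these can be read as a shift against the level of the geometry. Set against B3LYP-D3(BJ)/def2-SVP, B3LYP-D3(BJ)/def2-TZVP//B3LYP-D3(BJ)/def2-SVP raises the barrier, counted from the separated molecules, by 4.1 kcal/mol, both in electronic energy in the gas phase. Set against B3LYP-D3(BJ)/def2-SVP, M06-2X/def2-TZVP//B3LYP-D3(BJ)/def2-SVP raises the barrier, counted from the separated molecules, by 5.9 kcal/mol, both in electronic energy in the gas phase. Set against B3LYP-D3(BJ)/def2-SVP, PBE0-D3(BJ)/def2-TZVP//B3LYP-D3(BJ)/def2-SVP raises the barrier, counted from the separated molecules, by 1.4 kcal/mol, both in electronic energy in the gas phase.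

The medium comes at the end. Going from the gas phase to a conductor-like polarizable continuum model of toluene at B3LYP-D3(BJ)/def2-SVP, in electronic energy, moves the barrier, counted from the separated molecules, by 0.4 kcal/mol, which counts as about the same. Going from the gas phase to a conductor-like polarizable continuum model of acetonitrile at B3LYP-D3(BJ)/def2-SVP, in electronic energy, moves the barrier, counted from the separated molecules, by 0.7 kcal/mol, which counts as about the same.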